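The question: which bonds change in `C[SiH:4](C)[CH2:9][C:7](c1cccc(Br)c1)=[O:5]>>C[SiH:4](C)[O:5][C:7](c1cccc(Br)c1)=[CH2:9]`, and what correction does the barrier of this step carry? On the left, silicon Si4 bears two methyl groups and one hydrogen and is bonded to the methylene carbon C9. C9 carries two hydrogens and stands next to the carbonyl carbon C7. C7 is double-bonded to the oxygen O5 and bears a phenyl ring with a bromine meta to C7. The reactant is a ketone with a dimethylsilyl group on its alpha carbon. As drawn, from left to right, this step is a 1,3-shift of a silyl group from carbon to oxygen.

Four atoms take part, and in the reactant they make an open chain: Si4 is bonded to C9, C9 to C7 and C7 to O5. Si4 and O5 stand at the two ends of this chain, with no bond between them. Reactant and product hold the same atoms, no partner enters the equation as drawn, and every atom on both sides has a formal charge of zero. The new bond Si4-O5 forms, and Si4-C9 breaks. C9-C7 rises to a double bond, and C7-O5 drops to a single bond. Silicon keeps both methyl groups and its hydrogen, and C9 keeps both of its hydrogens, so no hydrogen changes place. The bromine stays on the phenyl ring, and the phenyl ring stays on C7. The product is a silyl enol ether: O5 now bears the dimethylsilyl group as well as C7, and C9 is a methylene end double-bonded to C7.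

Both barriers count from the reactant at its lowest located minimum, at B3LYP-D3(BJ)/def2-SVP in the gas phase, with geometries and harmonic frequencies of that level; in this class one molecule passes through the saddle point. The energy that vibrations keep at absolute zero, the zero-point energy, differs between starting point and saddle point: that difference is added. In electronic energy 32.8 kcal/mol, with zero-point energy 31.8 kcal/mol: this reaction's correction comes to -1.0 kcal/mol. 135 reactions counted for the class: a median correction of -1.0 kcal/mol, four in five between -1.2 kcal/mol and -0.8 kcal/mol. What to try on a further reaction of the class: take off 1.0 kcal/mol, allow a margin of 0.2 kcal/mol; at least four cases in five stayed inside that. Here: 32.8 kcal/mol less 1.0 kcal/mol leaves 31.8 kcal/mol, against 31.8 kcal/mol computed: 0.0 kcal/mol apart, inside the margin.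

How often such an estimate holds was counted on some computed cases of the class; for further cases it may hold less often.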